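Here is our step for today, so keep the drawing in front of you: `COC(=O)[C@H]1[C@H](OC)[C@H:6]2[CH:2]=[N:8][C@:9]1(C)[N:3]=[N:7]2>>COC(=O)[C@H]1[C@H](OC)[CH:6]=[CH:2][N:8]=[C:9]1C.[N:7]#[N:3]`.

The forecaster thought at once of the triple bond that the leaving nitrogens would gain. That gain should be very large, and the forecaster reasoned that the step would release a great deal of energy.

As drawn, from left to right, this step is a retro-Diels-Alder loss of dinitrogen from the bicyclic adduct of an azine and an alkene.

What do you see in the drawing? There is a six-membered ring of C9, N8, C2, C6 and two further carbons, one with the methoxy group and one with the ester group. N3 and N7 are joined by a double bond and span that ring from C9 to C6 as a two-atom bridge. C9 carries a methyl group, and C6 carries one hydrogen. Two bonds break, C9-N3 and N7-C6, and the bridge leaves as the nitrogen molecule, `N#N`. The ring stays behind as `COC(=O)[C@@H]1[C:9](C)=[N:8][CH:2]=[CH:6][C@H]1OC`. In it C6-C2 rises to a double bond, C2-N8 drops to a single bond, and C9-N8 rises to a double bond.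

So what should the transition state look like? The forecaster reasoned that so large a driving force would pull the transition state toward the reactant and make it early. Both breaking bonds should then be only partly stretched.

Do the two ends behave alike? The forecaster judged that they would differ. The forecaster argued that C9 would get help from its substituents and from delocalization toward N8 as C9-N3 loosened. C6 should get less help, and the forecaster concluded that C9-N3 would be the longer of the two at the transition state.

And the height of the barrier? The ester and methoxy groups stand on the saturated part of the ring. The forecaster thought that these groups would change the barrier only slightly. The forecaster reasoned that the gain of extended conjugation would lower the barrier relative to a simple saturated bridge. That line of thought would end in one figure for the barrier and one for each breaking bond.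

Now open the calculation, and take the geometry before anything else. Start with C9-N3. You begin with a C9-N3 distance of 1.53 Å at the reactant end of the path. Follow the path on and you reach a C9-N3 distance of 1.82 Å at the transition state. The forecast of 2.15 Å for C9-N3 is 0.33 Å longer than the calculated value.

Move to the other end of the bridge. Here you begin with an N7-C6 distance of 1.51 Å at the reactant end of the path. Next comes an N7-C6 distance of 1.82 Å at the transition state. The forecast of 1.98 Å for N7-C6 is 0.16 Å longer than the calculated value. Put the two side by side: C9-N3 at the transition state, 1.82 Å, and N7-C6, 1.82 Å, are about the same.

Lengths are one measure, and electrons give you another. For what comes next, by bond order is meant the Wiberg bond order in the IAO basis, by charge the IAO charge, at B3LYP-D3(BJ)/def2-SVP. The two breaking bonds appear as C9-N3 with a bond order of 0.57 at the transition state and N7-C6 with a bond order of 0.58. How far have they come? C9-N3 stands at 38% of its change in bond order, and N7-C6 stands at 37% of its change in bond order. On average the two breaking bonds stand at 37% of their change in bond order. The blind forecast that the transition state would be early holds: the transition state is early.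

What about the two ends relative to each other? C9-N3 and N7-C6 are about equally far along at the transition state, and the calculation reports a synchronicity of 1.00 at the transition state. Along the path N7-C6 and C9-N3 change together, and the path has a single stage.

Now look at the bonds that the drawing rewrites. The leaving pair has N3-N7 with a bond order of 2.33 at the transition state. The ring has C9-N8 with a bond order of 1.25, C6-C2 with a bond order of 1.23 and C2-N8 with a bond order of 1.60.

What do the charges on the leaving nitrogens do? For the one at the C9 end you read N3 with a charge of -0.11 e at the reactant end of the path, and then N3 with a charge of -0.08 e at the transition state. Its partner has N7 with a charge of -0.09 e at the reactant end of the path, and then N7 with a charge of -0.05 e at the transition state.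

We come to the energy last of all. Barriers are counted from the reactant at its lowest located minimum; unless something else is named they are given in electronic energy, in the gas phase, at ωB97M-V/def2-TZVP//B3LYP-D3(BJ)/def2-SVP. Across the whole step you have a -35.3 kcal/mol reaction energy in electronic energy between the separate, relaxed molecules of the two sides at ωB97M-V/def2-TZVP//B3LYP-D3(BJ)/def2-SVP in the gas phase.

And how high is the pass on the way there? The calculation gives a barrier in electronic energy above the reactant at its lowest located minimum at ωB97M-V/def2-TZVP//B3LYP-D3(BJ)/def2-SVP in the gas phase that comes to 9.7 kcal/mol. The blind forecast of 26.0 kcal/mol for the barrier in electronic energy above the reactant at its lowest located minimum at ωB97M-V/def2-TZVP//B3LYP-D3(BJ)/def2-SVP in the gas phase lies 16.3 kcal/mol over the calculated value.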